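Question: trace the reaction `COC[C:4]#[N+:2][N-:6]/[C:9](OC)=[N:7]/C>>COC[c:4]1[n:7](C)[c:9](OC)[n:6][n:2]1` along its path, from the bonds that change to the barrier and the reaction energy.

Answer: one bond has to be made, C4-N7, and as drawn no bond has to be broken outright. Other bonds are drawn differently on the two sides. C4-N2 is a triple bond on the left and a ring bond on the right. C9-N7 is a double bond on the left and a ring bond on the right. N6-C9 is a single bond on the left and a ring bond on the right.

The reactant is an open chain whose backbone runs from C4 through N2, N6 and C9 to N7. C4 bears the methoxymethyl group, C9 bears a methoxy group and N7 bears a methyl group. N2 carries the formal positive charge and N6 the formal negative charge, and both formal charges are gone on the right. The new bond C4-N7 joins the two ends of the backbone, so a ring closes. The product holds a five-membered ring. Its ring atoms run C4, N2, N6, C9, N7 and back to C4, with the methyl group on N7 and the methoxy group on C9. As drawn, from left to right, this step is a ring closure of an N-imidoyl nitrile imine to a 4H-1,2,4-triazole.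

The energies need a convention: what follows is electronic energy at B3LYP-D3(BJ)/def2-SVP in the gas phase, with each barrier counted from the minimum at the reactant end of the path, wherever nothing else is named. The bond orders need one too: bond orders are Wiberg bond orders in the IAO basis and charges are IAO charges. The path runs in one stage.

Where does the transition state lie on that path? The transition state comes at 16% of the stretch of the path in which the bonds change. The atoms to look at are C4 and N7, the two ends of the backbone. Once 16% of the stretch of the path in which the bonds change lies behind, the electronic energy at B3LYP-D3(BJ)/def2-SVP in the gas phase has come to 6.3 kcal/mol above the minimum at the reactant end of the path; C4-N7 measures 2.45 Å (bond order 0.18).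

How high is the barrier? This path has a barrier that comes to 6.3 kcal/mol above the minimum at the reactant end of the path, in electronic energy at B3LYP-D3(BJ)/def2-SVP in the gas phase. Beside it stands a barrier that comes to 4.3 kcal/mol above the minimum at the reactant end of the path, in electronic energy at ωB97M-V/def2-TZVP//B3LYP-D3(BJ)/def2-SVP in the gas phase.

How far has the forming bond C4-N7 come at the transition state? Early or late is judged here by the bond order: the forming bond has come 12% of its way at the transition state (early under 40%, late over 60%), which makes it early; the place on the way, in per cent of the stretch, is a second measure.

At what place in the stretch does C4-N7 reach the midpoint of its change? C4-N7 is half changed at 55% of the stretch of the path in which the bonds change.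

Look again at C4-N7, the new bond that closes the ring. Once 74% of the stretch of the path in which the bonds change lies behind, the electronic energy at B3LYP-D3(BJ)/def2-SVP in the gas phase has come to 15.5 kcal/mol below the minimum at the reactant end of the path; C4-N7 measures 1.75 Å (bond order 0.84). The path goes on beyond the point at 74% of that stretch: the energy there is still 33.3 kcal/mol above the minimum at the product end of the path. The calculation gives a -48.8 kcal/mol reaction energy between the minima at the two ends of the path, in electronic energy at B3LYP-D3(BJ)/def2-SVP in the gas phase. B3LYP-D3(BJ)/def2-SVP puts this step's reaction energy too high: on the same geometries ωB97M-V/def2-TZVP gives -57.1 kcal/mol.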